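`C[N+:7](C)([O-:9])[CH2:3][C:2]#[C:5]c1ccc(C#N)cc1`

What stays put in both reactions? In each one, N7 carries two methyl groups and O9, with a formal plus charge on N7 and a formal minus charge on O9. N7 is bonded to the methylene carbon C3, C3 is bonded to C2, and C2 is triple-bonded to C5. I write the cyano case out in full: `C[N+:7](C)([O-:9])[CH2:3][C:2]#[C:5]c1ccc(C#N)cc1>>C[N:7](C)[O:9][C:5](c1ccc(C#N)cc1)=[C:2]=[CH2:3]`. I read it off. C5-O9 forms. C3-N7 breaks. C2-C3 rises to a double bond, and C5-C2 goes from triple to double. The product is an allene with O9 on C5, and N7 stays bound to O9.

Now the one difference. The other reactant is `C[N+:7](C)([O-:9])[CH2:3][C:2]#[C:5]c1ccccc1`. The group on C5 is phenyl there and 4-cyanophenyl in the reaction above. The aryl ring therefore sits directly on C5, an atom that gains a bond. The cyano group stands at the para position of that ring, off the reacting atoms.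

I have four questions. What happens to the barrier? Which bond responds at the transition state, C5-O9 or C3-N7? How do the two bonds stand within a member? Where does the step end?

I start with the energy, and I fix my terms: the level here is ωB97M-V/def2-TZVP//B3LYP-D3(BJ)/def2-SVP in the gas phase and the kind of energy electronic energy, save where another is named; a barrier is measured from the reactant at its lowest located minimum. In the calculation, going from the phenyl member to the 4-cyanophenyl member lowers the barrier in electronic energy above the reactant at its lowest located minimum at ωB97M-V/def2-TZVP//B3LYP-D3(BJ)/def2-SVP in the gas phase by 3.1 kcal/mol, from 23.1 kcal/mol to 20.0 kcal/mol.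

Next, the two transition states. I need a yardstick for the bonds: bond orders are Wiberg bond orders in the IAO basis, at B3LYP-D3(BJ)/def2-SVP. I place the saddle points on the path: the transition state is early in both members.

I take C5-O9 now, on the atom that carries the varied group. The optimised structures have lengths of 2.17 Å for C5-O9 and 1.98 Å for C3-N7 at the transition state of the 4-cyanophenyl member, and lengths of 2.16 Å for C5-O9 and 2.03 Å for C3-N7 at the transition state of the phenyl member. I compare them directly: the two members are about the same in the C5-O9 distance, the mean share of their change in bond order that the two forming and breaking bonds have made and the synchronicity, all at the transition state. I leave that finding as it stands.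

Then C3-N7, at the other end of the reacting chain. In the computed structures, C3-N7 at the transition state of the phenyl member, 2.03 Å, is longer than that bond at the transition state of the 4-cyanophenyl member, 1.98 Å.

How do the two bonds stand within the phenyl member? I commit to the computed fact: at the transition state of the phenyl member, C5-O9 is less advanced than C3-N7.

On to the end of the step, the allene products. For this pair, the reaction energy in electronic energy between the reactant and the product, each at its lowest located minimum at ωB97M-V/def2-TZVP//B3LYP-D3(BJ)/def2-SVP in the gas phase for the 4-cyanophenyl member, -14.9 kcal/mol, is lower than that for the phenyl member, -12.8 kcal/mol.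

Now the two barriers again, at the level of the geometries: the barrier in electronic energy above the reactant at its lowest located minimum at B3LYP-D3(BJ)/def2-SVP in the gas phase for the 4-cyanophenyl member, 11.2 kcal/mol, is lower than that for the phenyl member, 13.2 kcal/mol.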